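Notes to self on this one. Drawn structures: `C[C@@](C[C@H](/C=C(/[C@@H](O)CC=C(C)C)C)[OH:3])(C=C)O.c1n(cc[n+:6]1[C:7](=O)C)C.[O-:1]C(=O)C(C)C>>C(=C)[C@@](C)(C[C@@H]([O:3][C:7](=O)C)/C=C(/[C@H](CC=C(C)C)O)C)O.O=C(C(C)C)[OH:1].c1n(C)cc[n:6]1`

Going through the left side: the substrate has three hydroxyl groups, and O3 is the one on the carbon next to the CH end of the inner trisubstituted alkene. The acetyl carbon C7 sits on N6 of the methylimidazolium ring, which bears the formal positive charge. The isobutyrate bears the negative charge on O1. On the right, O3 bears the acetyl group, O1 bears the former H3, and the ring is neutral. So O3-C7 forms, H3-O1 forms, C7-N6 breaks and O3-H3 breaks.

What happens here is an acyl transfer from an acyl imidazolium ion to an alcohol, with a carboxylate taking the proton.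

The forecaster was shown the drawings, the bonds that change, the method and the questions, and no number. The forecaster pictured a tightly bound ion pair, with the carboxylate against the charged ring and holding on to the hydroxyl group. It reasoned that this should raise the barrier, because the carboxylate would have to give up some electrostatic contact with the cation. The forecaster argued that the acetyl methylimidazolium should be a very strong electrophile with an excellent neutral leaving group. It reasoned that proton transfer to the carboxylate should be favourable, with charge annihilation driving the step. The forecaster concluded with a single figure for the barrier.

For the saddle point, the forecaster pictured a tetrahedral arrangement around C7. It reasoned that so good a leaving group should rule out a stable tetrahedral intermediate. The forecaster expected C7-N6 to stretch and expected a fairly short forming O3-C7 bond, since the carboxylate should enhance the nucleophilicity of the alcohol.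

Now the energies. Gas-phase electronic energy is meant, measured from the minimum at the start of the path; in that minimum the molecules lie together as one complex. The structures and energies rest on the neural network potential OrbMol v2. The potential stands in for ωB97M-V/def2-TZVPD. A small network trained on related steps at the potential's target DFT level corrected the electronic energies.

Overall the step has a reaction energy of -9.8 kcal/mol between the two end minima, with the products still together as one complex. For the climb, the calculation gives a barrier of 14.6 kcal/mol. The blind guess of 11.0 kcal/mol for the barrier lay 3.6 kcal/mol too low. One conformer and arrangement of the partners was followed, and a lower one may exist.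

On to the geometry, proton included. The hydroxyl side shows O3-H3 at 0.99 Å at the reactant end and an O3-H3 distance of 1.13 Å at the transition state. On the carboxylate side the optimised structures have H3-O1 at 1.31 Å at the transition state and an H3-O1 distance of 0.98 Å at the product end of the path. The Wiberg bond orders were taken from GFN2-xTB. The two bonds to H3 show O3-H3 with a bond order of 0.51 in the transition state and H3-O1 with a bond order of 0.31. The two bonds at C7 show O3-C7 with a bond order of 0.47 and C7-N6 with a bond order of 0.83.

Now the leaving nitrogen. The computed structures have a C7-N6 distance of 1.45 Å at the path's reactant end and a C7-N6 distance of 1.52 Å at the saddle. The guess of 1.70 Å for C7-N6 came out 0.18 Å too long.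

Finally the new carbon-oxygen bond, with O3-C7 at 1.35 Å at the path's end and an O3-C7 distance of 1.79 Å in the transition structure. The guess of 1.75 Å for O3-C7 proved 0.04 Å too short. Zero-point energy is missing from the electronic energies, while a hydrogen moves in this step. The drawing leaves out a hydrogen bond from a hydroxyl hydrogen of the substrate that stays on its atom to O3, present at the start. The drawing leaves out a hydrogen bond from a hydroxyl hydrogen that stays on its atom to a carbonyl oxygen, present at the transition state and at the end. A hydrogen bond that is not drawn joins another hydroxyl hydrogen that stays on its atom to O1 at all three points. At the end of this path the imidazole has left the carbon; a shallow tetrahedral adduct on the way is not ruled out at the reference level.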